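In `COC(=O)[c:1]1[n:2][n:11][cH:3][n:9][n:4]1` the methyl ester group sits on the ring carbon C1, and the ring carbon across from it, C3, carries one hydrogen. Both neighbours of each carbon are nitrogens: N2 and N4 flank C1, while N11 and N9 flank C3. N2 is bonded to N11 and N4 to N9, and the ring has six members, two carbons and four nitrogens. The other molecule, `[CH:7]#[CH:6]`, has one hydrogen on each of C6 and C7 and a triple bond between them. The reaction as drawn is `COC(=O)[c:1]1[n:2][n:11][cH:3][n:9][n:4]1.[CH:7]#[CH:6]>>COC(=O)[C@@:1]12[N:2]=[N:11][C@@H:3]([N:9]=[N:4]1)[CH:6]=[CH:7]2`. As drawn, from left to right, this step is a Diels-Alder reaction of an azine with an alkyne. Two new bonds form, C1-C7 and C3-C6, each between a ring carbon and an alkyne carbon. C7-C6 is a triple bond in the alkyne and a double bond in the product. In the ring, C1-N2, C1-N4, N9-C3 and N11-C3 each drop to a single bond, and N2-N11 and N4-N9 each rise to a double bond. In the product, C1 and C3 are bridgeheads linked by three bridges of two atoms each. C1 now bears the ester group, N2, N4 and C7; C3 bears its hydrogen, N11, N9 and C6. The two barriers are taken from the separated molecules; one level serves throughout, B3LYP-D3(BJ)/def2-SVP, for geometries and harmonic frequencies too; free energies are for ideal gases at 1 atm each, 298.15 K; in this class two molecules meet at the saddle point. Three terms lead from the electronic barrier to the free energy of activation: zero-point energy, thermal enthalpy, and minus the temperature times the entropy, each as a change. This step's barrier goes from 10.5 kcal/mol in electronic energy to 22.7 kcal/mol in free energy: by +12.2 kcal/mol. At the saddle point the two partners travel and tumble as one body; the free motion that is lost shows in the entropy term, +12.1 kcal/mol by itself. Over 182 counted steps of the class: a median correction of +14.5 kcal/mol, +12.5 kcal/mol to +16.4 kcal/mol for four in five; this step's correction lies under that range. With only the electronic barrier of a further step in hand: add 14.5 kcal/mol, keep 2.0 kcal/mol as margin; at least four of five counted steps lay inside. Here: 10.5 kcal/mol plus 14.5 kcal/mol makes 25.0 kcal/mol, against 22.7 kcal/mol computed: 2.3 kcal/mol apart, outside the margin.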